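Which bonds have to be made and broken on the way across `CC(C)(C)[N+:4](=[CH2:8])[O-:9].FC(F)(F)[C:5]#[CH:6]>>CC(C)(C)[N:4]1[CH2:8][C:5](C(F)(F)F)=[CH:6][O:9]1`, and what does each reacting atom carry on either side?

The step drawn here, read from left to right, is a 1,3-dipolar cycloaddition of a nitrone to an alkyne.

Two bonds form: C8-C5 and O9-C6. No bond is drawn as breaking outright, and every atom joined to a neighbour on the left stays joined to it on the right. C8-N4 drops to a single bond, and C5-C6 drops to a double bond. N4-O9 is drawn as a single bond on both sides.

Now the two molecules. The nitrone `[CH2:8]=[N+:4]([O-:9])C(C)(C)C` offers a chain of three reacting atoms, C8, N4 and O9. C8 is a methylene end with two hydrogens, double-bonded to N4. N4 bears the formal positive charge and a tert-butyl group. O9 bears the formal negative charge and is bonded to N4 alone. The alkyne `[CH:6]#[C:5]C(F)(F)F` offers C5 and C6, joined by a triple bond. C5 carries the trifluoromethyl group and C6 carries one hydrogen. Neither the tert-butyl group nor the trifluoromethyl group has a bond that changes as drawn.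

The pairing as drawn puts C8 on the substituted alkyne carbon C5, and O9 on the hydrogen-bearing end C6. At the saddle point the reacting atoms N4, C8, C5, C6 and O9 form a ring of five atoms.

The product `CC(C)(C)[N:4]1[CH2:8][C:5](C(F)(F)F)=[CH:6][O:9]1` has a new five-membered ring and carries no formal charges. In that ring N4 keeps the tert-butyl group, C8 its two hydrogens, C5 the trifluoromethyl group and C6 its hydrogen.

Counted from the complex of the two partners: electronic energies, gas phase, geometries from B3LYP-D3(BJ)/def2-SVP throughout. The two molecules first bind to a complex that lies 9.5 kcal/mol below them at B3LYP-D3(BJ)/def2-SVP; from the separated molecules the saddle point stands at 0.7 kcal/mol: the barriers here count from the complex, where the climb starts. The depth of the complex is no sharp number here: in a double-zeta basis close partners borrow each other's basis functions, and that lowers both the complex and the transition state by a few kcal/mol against the separated molecules. This step's barrier reads 10.2 kcal/mol at B3LYP-D3(BJ)/def2-SVP and 12.8 kcal/mol at ωB97M-V/def2-TZVP, a move by +2.6 kcal/mol. In its class, 230 steps computed alike, the same change comes to +2.4 kcal/mol in the median and to between +0.8 kcal/mol and +3.4 kcal/mol in eight of ten: this step lies inside that span. In eight of ten or more of these steps the class's median, added to the barrier at B3LYP-D3(BJ)/def2-SVP, gave the barrier at ωB97M-V/def2-TZVP to within 1.6 kcal/mol: on a next step of the class computed alike allow for that much. On this step itself 10.2 kcal/mol with the median added gives 12.6 kcal/mol, 0.2 kcal/mol from the 12.8 kcal/mol at ωB97M-V/def2-TZVP: within that allowance; with nothing added the two barriers lie 2.6 kcal/mol apart; this step is one of the 230 steps counted.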